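`CC(=O)O/[CH:4]=[CH:7]/[CH:3]=[CH:1]/COC[CH:6]=[CH2:2]`

Two new bonds have to be made in this step, C1-C6 and C4-C2: `CC(=O)O/[CH:4]=[CH:7]/[CH:3]=[CH:1]/COC[CH:6]=[CH2:2]>>CC(=O)O[C@H:4]1[CH2:2][C@@H:6]2COC[C@H:1]2[CH:3]=[CH:7]1`. No bond between two atoms is lost outright. C1-C3 drops to a single bond, C7-C4 drops to a single bond, and C6-C2 drops to a single bond, while C3-C7 rises to a double bond. C4 carries the ester oxygen, C2 is the methylene end of the alkene, and a chain of methylene, oxygen and methylene ties C1 to C6. In the drawn product, C4, C2, C6, C1, C3 and C7 make a six-membered ring, and C1 and C6 also belong to a second ring of five atoms that holds the chain.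

The step drawn here, read from left to right, is an intramolecular Diels-Alder reaction.

Where do the structures of this step come from? The saddle point and the minima on both sides were optimised at B3LYP-D3(BJ)/def2-SVP, and every other level here is a single point on those geometries. The saddle point has the trans shape: the two rings meet at a reacting carbon-carbon bond, and the two atoms on its carbons that lie in neither ring are on opposite sides of that bond.

How high is the barrier at the geometry's own level, and what is the reaction energy? Here the level is B3LYP-D3(BJ)/def2-SVP in the gas phase, energies are told in electronic energy and a barrier is measured from the reactant at its lowest located minimum, save where something else is named. The calculation finds a 21.3 kcal/mol barrier at B3LYP-D3(BJ)/def2-SVP in the gas phase, in electronic energy, above the reactant at its lowest located minimum. For the whole step, the same structures yield a reaction energy of -31.8 kcal/mol at B3LYP-D3(BJ)/def2-SVP in the gas phase, in electronic energy, between the reactant and the product, each at its lowest located minimum.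

What does a single point at M06-2X/6-311+G(d,p) make of the step? Its answer for the climb is a 24.6 kcal/mol barrier at M06-2X/6-311+G(d,p)//B3LYP-D3(BJ)/def2-SVP in the gas phase, in electronic energy, above the reactant at its lowest located minimum. Reactant and product then stand apart by a reaction energy of -34.4 kcal/mol at M06-2X/6-311+G(d,p)//B3LYP-D3(BJ)/def2-SVP in the gas phase, in electronic energy, between the reactant and the product, each at its lowest located minimum. How far apart are the two barriers so far? From B3LYP-D3(BJ)/def2-SVP to M06-2X/6-311+G(d,p)//B3LYP-D3(BJ)/def2-SVP the barrier, counted from the reactant at its lowest located minimum, rises by 3.3 kcal/mol; both barriers are in electronic energy in the gas phase.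

The last question goes to ωB97X-D/def2-SVP, a level on the smaller basis set of the geometry's own level: what barrier and what reaction energy come from it? The climb there comes out as a 24.5 kcal/mol barrier at ωB97X-D/def2-SVP//B3LYP-D3(BJ)/def2-SVP in the gas phase, in electronic energy, above the reactant at its lowest located minimum. For reactant and product, this single point has a reaction energy of -40.1 kcal/mol at ωB97X-D/def2-SVP//B3LYP-D3(BJ)/def2-SVP in the gas phase, in electronic energy, between the reactant and the product, each at its lowest located minimum. And the distance from the geometry's own level? From B3LYP-D3(BJ)/def2-SVP to ωB97X-D/def2-SVP//B3LYP-D3(BJ)/def2-SVP the barrier, counted from the reactant at its lowest located minimum, rises by 3.2 kcal/mol; both barriers are in electronic energy in the gas phase.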